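The reaction as drawn is `C/[N+:8]([O-:5])=[CH:4]/c1ccccc1F.C/[CH:7]=[CH:6]\C=O>>C[N:8]1[O:5][C@@H:7](C)[C@@H:6](C=O)[C@@H:4]1c1ccccc1F`. In the left-hand molecule, C4 carries one hydrogen and a phenyl ring with a fluorine ortho to the link, and it is doubly bonded to N8. N8 also bears a methyl group and O5, with a formal positive charge on N8 and a formal negative charge on O5. In the other molecule, C7 bears a methyl group, and its double-bond partner C6 bears the formyl group.

As drawn, from left to right, this step is a 1,3-dipolar cycloaddition of a nitrone to an alkene.

Two bonds form, C4-C6 and O5-C7, and a five-membered ring closes in the product through N8, O5, C7, C6 and C4. C6-C7 drops to a single bond, and C4-N8 drops to a single bond.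

Where do the structures for the energies come from? The saddle point and the minima on both sides were optimised at B3LYP-D3(BJ)/def2-SVP in the gas phase. At that saddle point the reacting atoms form a ring of five atoms; the arrangement is endo, with the formyl group as reference group, and s-cis.

How high is the barrier at the level of these optimisations, and what is the reaction energy? Unless something else is named, barriers are counted from the separated molecules and given in electronic energy, in the gas phase, at B3LYP-D3(BJ)/def2-SVP. The calculation arrives at a 5.4 kcal/mol barrier at B3LYP-D3(BJ)/def2-SVP in the gas phase, in electronic energy, above the separated molecules. For the step as a whole it yields a -22.3 kcal/mol reaction energy at B3LYP-D3(BJ)/def2-SVP in the gas phase, in electronic energy, between the separate, relaxed molecules of the two sides.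

What comes out when the functional stays and the basis set is exchanged? A single point on each structure brings a 4.9 kcal/mol barrier at B3LYP-D3(BJ)/6-31G(d)//B3LYP-D3(BJ)/def2-SVP in the gas phase, in electronic energy, above the separated molecules. The step comes out with a -23.8 kcal/mol reaction energy at B3LYP-D3(BJ)/6-31G(d)//B3LYP-D3(BJ)/def2-SVP in the gas phase, in electronic energy, between the separate, relaxed molecules of the two sides. From B3LYP-D3(BJ)/def2-SVP to B3LYP-D3(BJ)/6-31G(d)//B3LYP-D3(BJ)/def2-SVP the barrier, counted from the separated molecules, moves by 0.5 kcal/mol: the two values count as about the same; both barriers are in electronic energy in the gas phase.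

And when the basis set of the optimisations stays and the functional is exchanged? Single points now return a 6.6 kcal/mol barrier at ωB97X-D/def2-SVP//B3LYP-D3(BJ)/def2-SVP in the gas phase, in electronic energy, above the separated molecules. For the step, the computed figure is a -31.1 kcal/mol reaction energy at ωB97X-D/def2-SVP//B3LYP-D3(BJ)/def2-SVP in the gas phase, in electronic energy, between the separate, relaxed molecules of the two sides. From B3LYP-D3(BJ)/def2-SVP to ωB97X-D/def2-SVP//B3LYP-D3(BJ)/def2-SVP the barrier, counted from the separated molecules, rises by 1.2 kcal/mol; both barriers are in electronic energy in the gas phase.

What do two further basis sets give with that functional? The first of them brings a 9.7 kcal/mol barrier at ωB97X-D/6-311+G(d,p)//B3LYP-D3(BJ)/def2-SVP in the gas phase, in electronic energy, above the separated molecules. Its figure for the step is a -28.1 kcal/mol reaction energy at ωB97X-D/6-311+G(d,p)//B3LYP-D3(BJ)/def2-SVP in the gas phase, in electronic energy, between the separate, relaxed molecules of the two sides. From B3LYP-D3(BJ)/def2-SVP to ωB97X-D/6-311+G(d,p)//B3LYP-D3(BJ)/def2-SVP the barrier, counted from the separated molecules, rises by 4.3 kcal/mol; both barriers are in electronic energy in the gas phase.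

The second of them returns an 11.7 kcal/mol barrier at ωB97X-D/def2-TZVP//B3LYP-D3(BJ)/def2-SVP in the gas phase, in electronic energy, above the separated molecules. The step there comes out with a -26.5 kcal/mol reaction energy at ωB97X-D/def2-TZVP//B3LYP-D3(BJ)/def2-SVP in the gas phase, in electronic energy, between the separate, relaxed molecules of the two sides. From B3LYP-D3(BJ)/def2-SVP to ωB97X-D/def2-TZVP//B3LYP-D3(BJ)/def2-SVP the barrier, counted from the separated molecules, rises by 6.3 kcal/mol; both barriers are in electronic energy in the gas phase.

One further functional remains, on that same basis set. What does it give for these structures? The single points yield an 8.7 kcal/mol barrier at ωB97M-V/def2-TZVP//B3LYP-D3(BJ)/def2-SVP in the gas phase, in electronic energy, above the separated molecules. For the step, the calculation shows a -31.2 kcal/mol reaction energy at ωB97M-V/def2-TZVP//B3LYP-D3(BJ)/def2-SVP in the gas phase, in electronic energy, between the separate, relaxed molecules of the two sides. From B3LYP-D3(BJ)/def2-SVP to ωB97M-V/def2-TZVP//B3LYP-D3(BJ)/def2-SVP the barrier, counted from the separated molecules, rises by 3.3 kcal/mol; both barriers are in electronic energy in the gas phase.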